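`O=[C:9]1[CH:3]=[C:6](c2ccccc2)[C@@H:1]1Oc1ccccc1>>O=[C:9]=[CH:3]/[C:6](c1ccccc1)=[CH:1]/Oc1ccccc1`

`O=[C:9]1[CH:3]=[C:6](c2ccccc2)[C@H:1]1C1OCCO1>>O=[C:9]=[CH:3]/[C:6](c1ccccc1)=[CH:1]/C1OCCO1`

Read from left to right, both reactions drawn here are of one class: each is an electrocyclic ring opening of a cyclobutenone to a vinylketene.

The single change between the phenoxy member and the 1,3-dioxolan-2-yl member is the group on C1. In the phenoxy member, an oxygen stands on C1, and that oxygen carries a benzene ring. The 1,3-dioxolan-2-yl member carries a five-membered ring of three carbons and two oxygens. That ring is joined to C1 through the carbon between its two oxygens.

Apart from that group, the two reactants are the same. Each is built on a four-membered ring, a cyclobutenone. Going round it from the carbonyl carbon C9, you meet C3, which carries a hydrogen, then C6, which carries a phenyl ring, then C1, which carries a hydrogen and the changed group and is bonded to C9. C3 and C6 share the double bond of the ring.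

In both reactions C9-C1 breaks, and the ring opens. No pair of atoms that was apart becomes bonded. C9-C3 rises to a double bond, C6-C1 rises to a double bond, and C3-C6 drops to a single bond. The changed group stands directly on a reacting atom, C1, one end of the bond that breaks.

Each product is an open-chain vinylketene, with the ketene unit at C9 and C3. The phenyl ring stays on C6, and C1 keeps its hydrogen and the changed group at the end of the chain.

A barrier means, for both members, the height above the reactant at its lowest located minimum; all barriers here are electronic energies from one level, B3LYP-D3(BJ)/def2-SVP; which barrier is the lower is said only for gaps over 1.0 kcal/mol; the geometries come from the gas phase for both media.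

For the phenoxy member the barrier in the gas phase is 21.8 kcal/mol, for the 1,3-dioxolan-2-yl member it is 26.6 kcal/mol: the phenoxy member has the lower barrier, by 4.8 kcal/mol.

In a conductor-like polarizable continuum model of toluene the calculation gives 22.5 kcal/mol for the phenoxy member and 27.3 kcal/mol for the 1,3-dioxolan-2-yl member: the phenoxy member has the lower barrier, by 4.8 kcal/mol.

The barriers move by +0.7 kcal/mol for the phenoxy member and by +0.7 kcal/mol for the 1,3-dioxolan-2-yl member between the gas phase and the conductor-like model of toluene; the gap, the 1,3-dioxolan-2-yl member's barrier less the phenoxy member's, stays at +4.8 kcal/mol: unchanged to the tenth.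

Over 350 counted pairs, made of 307 reactions of this class, by size, the median move is 0.8 kcal/mol for a barrier and 0.2 kcal/mol for a gap, and eight gaps of ten move by 0.4 kcal/mol or less; counted over the 237 pairs whose gap is called in the gas phase: the same order in the conductor-like model of toluene in 224, the other order in none, too close to call in 13; the count takes in this pair too.

With a further pair of the class in view, take the gap in the gas phase as the estimate of the gap in the conductor-like model of toluene, usually to within 0.4 kcal/mol; a single barrier is another matter: its median move, 0.8 kcal/mol, is at least twice the gap's, 0.2 kcal/mol; these numbers leave aside how near the continuum model comes to the truth.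

This pair's gap moves by 0.0 kcal/mol, within the allowance of 0.4 kcal/mol; the phenoxy member has the lower barrier in the gas phase and in the conductor-like model of toluene alike: the order holds.

How often such an estimate holds was counted on some computed cases of the class; for further cases it may hold less often.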